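What could the forecaster see? It had the drawn structures, the bonds that change, the level and the medium. It had no number of the calculation. The reaction as drawn is `Fc1cccc([NH2+:8][BH3-:6])c1.C/[CH:1]=[N:5]/C>>Fc1cccc([NH:8][BH2:6])c1.C[CH2:1][NH:5]C`. The step drawn here, read from left to right, is a transfer of two hydrogens from an amine borane to an imine. Partner A is `[BH3-:6][NH2+:8]c1cccc(F)c1`, which bears H6, H8, B6 and N8, and partner B is `C/[CH:1]=[N:5]/C`, which bears C1 and N5. Reading the drawing, B6-H6 and H8-N8 break while H6-C1 and H8-N5 form, and C1-N5 drops to a single bond.

The forecaster pictured a single cyclic motion, with a hydride passing from boron to C1 and a proton passing from N8 to N5. It reasoned that no charged intermediate was required. The forecaster argued that the meta fluorine on the aryl ring would pull density from N8 and make its proton more acidic, which should ease the proton's transfer. It reasoned that weaker donation from nitrogen to boron should make the hydride on B6 less hydridic and stiffen that transfer a little. The forecaster judged that N5 should be a reasonably good proton acceptor and that C1 should be a hydride acceptor without strong activation. From this balance a definite figure for the barrier was expected. The forecaster assumed that the hydride should move ahead of the proton, since the proton would need to follow only once negative charge built on N5. It expected the acidic proton to be somewhat further along than in a simple alkyl case. The forecaster concluded that the bond from H8 to N5 would still be long and that the bond from H8 to N8 would be only modestly stretched. It concluded that the transition state should sit midway along the path and be central.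

What has to be known now is the height of the climb. The level is ωB97M-V/def2-TZVP//B3LYP-D3(BJ)/def2-SVP in the gas phase and the energies are given in electronic energy with zero-point energy, unless something else is named; a barrier is counted from the complex of the two partners. The calculation arrives at a barrier of 18.8 kcal/mol in electronic energy with zero-point energy above the complex of the two partners at ωB97M-V/def2-TZVP//B3LYP-D3(BJ)/def2-SVP in the gas phase. The blind forecast of 21.0 kcal/mol for the barrier in electronic energy with zero-point energy above the complex of the two partners at ωB97M-V/def2-TZVP//B3LYP-D3(BJ)/def2-SVP in the gas phase came out 2.2 kcal/mol too high.

Where the path ends also needs a number. The step comes to a reaction energy of -21.9 kcal/mol in electronic energy with zero-point energy between the minima at the two ends of the path at ωB97M-V/def2-TZVP//B3LYP-D3(BJ)/def2-SVP in the gas phase.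

What does the climb demand of each partner? The electronic distortion energy of partner A at B3LYP-D3(BJ)/def2-SVP in the gas phase, 60.8 kcal/mol, is larger than that of partner B, 4.1 kcal/mol. Against that distortion stands an electronic interaction energy of -63.6 kcal/mol between the two distorted partners at the transition state at B3LYP-D3(BJ)/def2-SVP in the gas phase.

Next, where does H8 stand at the saddle point? The optimised structure has an H8-N5 distance of 1.11 Å at the transition state. The forecast of 1.45 Å for H8-N5 came out 0.34 Å too long.

The N8 side needs its own check. On that side the path starts from an H8-N8 distance of 1.05 Å at the reactant end of the path and comes to an H8-N8 distance of 1.61 Å at the transition state. The forecast of 1.15 Å for H8-N8 came out 0.46 Å too short.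

And the hydrogen H6? The computed path has a B6-H6 distance of 1.23 Å at the reactant end of the path and a B6-H6 distance of 1.27 Å at the transition state. On the carbon side the calculation shows an H6-C1 distance of 2.12 Å and an H6-C1 distance of 1.12 Å at the product end of the path.

How far has each bond come? By bond order is meant the Wiberg bond order in the IAO basis, by charge the IAO charge, at B3LYP-D3(BJ)/def2-SVP. H8-N8 has made 72% of its change in bond order at the transition state, and H8-N5 has made 69% of its change in bond order. For the hydrogen on boron, B6-H6 has made 13% of its change in bond order, and H6-C1 has made 9% of its change in bond order. The forecast that the hydride would move ahead of the proton does not hold: the proton leads. The four forming and breaking bonds have made 41% of their change in bond order on average. The calculation also assigns a synchronicity of 0.51 at the transition state.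

Where, then, does the transition state stand on the path? The blind forecast that the transition state would be central holds: the transition state is central.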